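What does the calculation say about the barrier of this step, `N[C:7](=[O:4])[C@H:3](O)[NH2:2]>>N[C:7]1([NH2:2])[O:4][C@@H:3]1O`, and what do I allow for on the next step of its kind?

Start with the bonds that have to be made and broken: C7-N2 forms, C3-O4 forms, C3-N2 breaks, and C7-O4 drops to a single bond. The steps of its class are taken from two public data sets and computed anew: those in which the same pattern of bonds between the same elements forms, breaks and changes in order. Now look at what carries those bonds. The reactant is a small open-chain amide. Its carbonyl carbon, C7, carries the doubly bonded oxygen O4 and an unlabelled amino group, and it is joined to C3. C3 is a stereocentre: it carries one hydrogen, a hydroxyl group and a second amino group, whose nitrogen is N2. One carbon of the chain therefore holds an amino group and a hydroxyl group on the same atom, and its neighbour is the amide carbon. Both structures are neutral and contain the same atoms, so the step is an isomerisation of one molecule. The amino group on C7, the hydroxyl group on C3 and the hydrogen on C3 have no bond among those that change, and the bond between the two carbons is drawn in both structures. At the saddle point the reacting atoms form a ring of four atoms. What is new in the product is a ring of three atoms, made of C3, O4 and C7: an epoxide in which C7 now bears two amino groups and C3 bears its hydrogen and hydroxyl group.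

Both barriers are electronic energies in the gas phase, counted from the minimum at the reactant end of the path, on geometries from B3LYP-D3(BJ)/def2-SVP. This step's barrier reads 79.9 kcal/mol at M06-2X/def2-TZVP and 77.8 kcal/mol at ωB97M-V/def2-TZVP, a move by -2.1 kcal/mol. That move has a median of -0.6 kcal/mol in its class (96 steps computed alike) and runs from -2.4 kcal/mol to +0.5 kcal/mol in eight of ten: this step lies inside that span. For a next step of this class computed alike: add the class's median to the barrier at M06-2X/def2-TZVP and allow for 1.8 kcal/mol: in eight of ten or more of these steps the sum lay that near the barrier at ωB97M-V/def2-TZVP. This step's own sum, 79.3 kcal/mol, misses its barrier at ωB97M-V/def2-TZVP by 1.5 kcal/mol: within the allowance; without the median added the miss is 2.1 kcal/mol; this step is itself among the 96 steps counted.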